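A: Start with the reactant as drawn, `c1ccc(O[C@@H:7]([C:6]#[CH:9])[O:1][CH:8]=[CH2:2])cc1`. C7 carries three groups: the phenoxy oxygen, the ethynyl unit made of C6 and C9, and the vinyl ether oxygen O1. O1 is joined to C8, and C8 is doubly bonded to the terminal methylene C2.

B: And the product?

A: It is `c1ccc(O[CH:7]=[C:6]=[CH:9][CH2:2][CH:8]=[O:1])cc1`. C2-C9 forms and O1-C7 breaks. As drawn, C8-O1 rises to a double bond and C7-C6 rises to a double bond. C2-C8 drops to a single bond. The triple bond C6-C9 becomes a double bond of the allene, with C6 as its middle carbon. The reacting atoms form a ring of six atoms at the transition state.

B: What would somebody say who had only these drawings?

A: The forecaster reasoned that a rearrangement through one cyclic array should need no intermediate. It expected a single barrier. The forecaster argued that the second oxygen on C7 should stabilise positive charge there as O1 departs. The cleavage of the ether bond was therefore expected to run ahead of the carbon-carbon bond making.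

B: And the place of the saddle point, and its height?

A: The forecaster thought that forming a carbonyl and an allene would release energy, so that the saddle point should not come late. With the partial charge separation it expected a position about midway. For the height, the forecaster reasoned that the oxygen substituent on C7 should take something off the usual value for this kind of rearrangement.

B: Then let us walk the path. Conventions before anything else.

A: For the energies, what follows is electronic energy at B3LYP-D3(BJ)/def2-SVP in the gas phase wherever nothing else is named, with each barrier counted from the minimum at the reactant end of the path. For the bonds, the bond orders are of Wiberg's kind, in the IAO basis.

B: Where is the top, and how do the two sigma bonds stand there?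

A: Look at the ether bond and at the gap between the two terminal carbons: at 39% of the stretch of the path in which the bonds change the electronic energy at B3LYP-D3(BJ)/def2-SVP in the gas phase is 26.6 kcal/mol above the minimum at the reactant end of the path, with C2-C9 at 2.35 Å (bond order 0.26), O1-C7 at 1.89 Å (0.42).

B: So that is the barrier. What is it with the other functional on the same geometry?

A: The path's own value is a 26.6 kcal/mol barrier in electronic energy above the minimum at the reactant end of the path at B3LYP-D3(BJ)/def2-SVP in the gas phase. The single-point calculation yields a 32.7 kcal/mol barrier in electronic energy above the minimum at the reactant end of the path at ωB97M-V/def2-TZVP//B3LYP-D3(BJ)/def2-SVP in the gas phase.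

B: How does that compare with the blind number?

A: On the height, the blind forecast of 25.0 kcal/mol for the barrier in electronic energy above the minimum at the reactant end of the path at B3LYP-D3(BJ)/def2-SVP in the gas phase came out 1.6 kcal/mol too low, which counts as a hit.

B: Now past the top. What should I watch?

A: The same two distances, and the energy on the product side: at 77% of the stretch of the path in which the bonds change the electronic energy at B3LYP-D3(BJ)/def2-SVP in the gas phase is 9.7 kcal/mol above the minimum at the reactant end of the path, with C2-C9 at 1.86 Å (bond order 0.75), O1-C7 at 2.20 Å (0.10).

B: Is there any stop between the two ends?

A: The blind forecast that the path would run in one stage holds: the path runs in one stage.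

B: And the location of the saddle point?

A: As to where the top lies, the forecast that the transition state would be central holds: judged by how far the bond changes have come, the transition state is central.

B: That leaves the sequence of the two sigma bonds.

A: Turning to the sequence: the forecast that O1-C7 would change before C2-C9 along the path holds: along the path C2-C9 lags behind O1-C7.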